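`N#CCC/[C:3]([CH2:4]CC#N)=[O+:7]/[O-:2]`

The bond to be made, H4-O2, and the bond to be broken, H4-C4, can be read from `N#CCC/[C:3]([CH2:4]CC#N)=[O+:7]/[O-:2]>>N#CCC/[C:3](=[CH:4]/CC#N)[O:7][OH:2]`. As drawn, from left to right, this step is a 1,4-shift of a hydrogen from the syn alkyl group of a carbonyl oxide to its end oxygen. In the reactant, the carbon C3 is joined by a double bond to O7. O7 carries a formal positive charge and is bonded to the terminal oxygen O2, which carries a formal negative charge. C3 also bears two identical chains, each made of two methylene groups and a terminal cyano group. C4 is the methylene carbon of one chain that is attached directly to C3, and it holds H4, a second hydrogen and a cyanomethyl group. The reacting atoms run in the sequence C4, C3, O7, O2. In the product, a vinyl hydroperoxide, C4-C3 rises to a double bond and C3-O7 drops to a single bond. O2 now bears the former H4, C4 bears one hydrogen beside the cyanomethyl group, and the formal charges are gone. The geometries come from B3LYP-D3(BJ)/def2-SVP; the barriers, electronic energies in the gas phase, count from the reactant at its lowest located minimum. At B3LYP/def2-SVP this step's barrier is 18.5 kcal/mol, at B3LYP-D3(BJ)/def2-SVP 18.8 kcal/mol: a move by +0.3 kcal/mol. For that change the class's median is +0.2 kcal/mol over 52 steps computed alike; eight of ten lie between -0.6 kcal/mol and +1.9 kcal/mol; this step lies inside that span. A small median move, +0.2 kcal/mol: the allowance is what to mind; for a next step of this class computed alike, add the class's median to its barrier at B3LYP/def2-SVP and allow 1.7 kcal/mol either way for the barrier at B3LYP-D3(BJ)/def2-SVP: the sum lay that near in eight of ten or more of the steps counted. If nothing is added, this step's barrier at B3LYP/def2-SVP is 0.3 kcal/mol off the one at B3LYP-D3(BJ)/def2-SVP; adding the median gives 18.7 kcal/mol and leaves 0.1 kcal/mol: within the allowance. This step is itself among the 52 steps counted.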